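`C/[CH:2]=[C:4](N)\[C:1](N)=[CH:9]/N`

Question: what does an amino group on C4 do to the four-membered ring closure of this diene, compared with a hydrogen in the same place?

The amino member is `C/[CH:2]=[C:4](N)\[C:1](N)=[CH:9]/N>>C[CH:2]1[CH:9](N)[C:1](N)=[C:4]1N`, and the hydrogen member is `C/[CH:2]=[CH:4]\[C:1](N)=[CH:9]/N>>C[C@H:2]1[CH:4]=[C:1](N)[C@@H:9]1N`. In both reactants C2 and C9 are the two outer carbons of a diene whose inner carbons are C4 and C1. C2 bears a methyl group, C9 an amino group and C1 an amino group. In both products C2 and C9 are bonded to each other, which closes a ring of four carbons. Between reactant and product C9-C2 forms, C1-C9 drops to a single bond, C4-C2 drops to a single bond, and C1-C4 rises to a double bond.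

The varied group stands on C4. This atom takes no part in the new bond. It is the direct neighbour of C2, one of the two atoms that become bonded, and it belongs to two of the bonds whose order changes. How high is each barrier? How long is the new bond at each saddle point? Where does each step end in energy?

On the convention for the energies: barriers are counted from the reactant as the data set optimised it on its own; unless something else is named they are given in electronic energy, in the gas phase, at B3LYP-D3/TZVP. The energies are the RGD1 data set's own, at B3LYP-D3/TZVP; the set assigned each saddle point to its reaction with a trained classifier and reports no path followed from any of them at a DFT level; bond orders and charges are ours, at B3LYP-D3(BJ)/def2-SVP on the data set's geometries. For the barrier, the calculation finds that going from the hydrogen member to the amino member lowers the barrier in electronic energy at B3LYP-D3/TZVP in the gas phase (above the reactant as the data set optimised it on its own) by 4.2 kcal/mol, from 50.1 kcal/mol to 45.9 kcal/mol.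

Now the two saddle points, where the reacting atoms form a ring of four atoms in each member. The bond to ask about is C9-C2, whose atom C2 is the neighbour of the varied position. For its length, C9-C2 at the transition state of the hydrogen member, 2.29 Å, and that bond at the transition state of the amino member, 2.29 Å, are about the same.

How far have the bonds changed at each saddle point? For this, by bond order is meant the Wiberg bond order in the IAO basis, at B3LYP-D3(BJ)/def2-SVP on the data set's geometries. By that measure, the transition state is central in both members.

What remains is the energy of the ring against that of the open diene in each member. In the computed energies, the reaction energy in electronic energy at B3LYP-D3/TZVP in the gas phase (between the molecules of the two sides, each as the data set optimised it on its own) for the hydrogen member, 9.0 kcal/mol, is lower than that for the amino member, 10.2 kcal/mol.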